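What could somebody know who had only the drawings? The forecaster saw the two molecules, the product, the list of bonds that change, and the note that the approach is exo and s-cis. It saw no energy, no length and no bond order. The whole step reads `C=CC[N+:9](=[CH2:1])[O-:2].NC(=O)[CH:7]=[CH2:6]>>C=CC[N:9]1[CH2:1][CH2:6][C@@H:7](C(N)=O)[O:2]1`. To fix the names, partner A is `C=CC[N+:9](=[CH2:1])[O-:2]`, which bears C1, O2 and N9, and partner B is `[CH2:6]=[CH:7]C(N)=O`, which bears C6 and C7. On the drawings, C1-C6 forms and O2-C7 forms, so a five-membered ring with nitrogen next to oxygen closes, and the amide group ends up on the ring carbon beside that oxygen.

How did the forecaster get from there to a barrier? The forecaster reasoned that the carbon end of partner A carries only hydrogens and should therefore be open to attack. It thought that the amide group would pull down the empty orbital of partner B, so that the two partners should lie close in orbital energy. From this it expected a climb below that of a plain alkene, and it reasoned that the missing solvent would keep that advantage limited.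

What of the two new bonds? The forecaster argued that the unsubstituted end of the alkene should carry the bigger share of the accepting orbital, so that the carbon-carbon contact would be the tighter one at the saddle point. The carbon-oxygen contact was expected to be the wider one, since the forecaster pictured the amide-bearing carbon as conjugated and somewhat shielded. Both contacts were expected to stand beyond their product lengths, so the forecaster concluded that the transition state should be early.

Which of these questions can be asked of geometry alone? The lengths come before any energy. At the optimised saddle point, whose reacting atoms form a ring of five, one finds C1-C6 measuring 2.03 Å at the transition state. On this carbon-carbon distance, the forecast of 2.15 Å for C1-C6 is 0.12 Å longer than the calculated value and counts as a hit. The other contact needs its own number, and the same structure has O2-C7 measuring 2.26 Å. The forecast of 2.35 Å for O2-C7 is 0.09 Å longer than the calculated value and counts as a hit. For scale, the finished ring shows C1-C6 measuring 1.53 Å at the product end of the path and O2-C7 measuring 1.43 Å.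

Is this point a true saddle, and what moves in it? The frequency analysis yields a single imaginary frequency of 432i cm-1, and of the stretching of the two forming bonds in the imaginary mode, C1-C6 makes up 85%.

A length says where the atoms are; how much bond is there takes another quantity. A word on its definition: charges are IAO charges and bond orders are Wiberg bond orders in the IAO basis, at B3LYP-D3(BJ)/def2-SVP. In these terms, C1-C6 has covered 47% of the way to its product bond order at the transition state, while O2-C7 has covered 29% of the way to its product bond order. Across the pair, on average the two forming bonds stand at 38% of their change in bond order. As for the place of the saddle point on the path, the blind forecast that the transition state would be early holds: the saddle point is early.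

What do the orbitals of the separate partners look like? In the calculation, the gap from the HOMO of partner A to the LUMO of partner B at B3LYP-D3(BJ)/def2-SVP, 5.2 eV, is smaller than the gap from the HOMO of partner B to the LUMO of partner A at B3LYP-D3(BJ)/def2-SVP, 6.1 eV. How much charge passes between the fragments is a separate matter, and here partner A has given up 0.03 e of charge at the transition state.

How high is the climb, and on what footing is it counted? The convention has to stand before any such number: unless something else is named, an energy here is an electronic energy at B3LYP-D3(BJ)/def2-TZVP on geometries from B3LYP-D3(BJ)/def2-SVP in the gas phase, and a barrier is counted from the separated molecules. At the level of the geometries the climb can be taken apart, and the 13.3 kcal/mol of electronic energy to distort partner A, the 8.5 kcal/mol of electronic energy to distort partner B and the electronic interaction energy of -21.1 kcal/mol between them add up to the barrier of 0.7 kcal/mol in electronic energy above the separated molecules at B3LYP-D3(BJ)/def2-SVP in the gas phase. How does the value depend on the functional? One other method returns a barrier in electronic energy above the separated molecules at ωB97X-D/def2-TZVP//B3LYP-D3(BJ)/def2-SVP in the gas phase that comes to 8.0 kcal/mol, and another returns a barrier in electronic energy above the separated molecules at M06-2X/6-311+G(d,p)//B3LYP-D3(BJ)/def2-SVP in the gas phase that comes to 5.1 kcal/mol. The product side is described by a reaction energy of -28.1 kcal/mol in electronic energy between the separate, relaxed molecules of the two sides at B3LYP-D3(BJ)/def2-TZVP//B3LYP-D3(BJ)/def2-SVP in the gas phase. What remains is a barrier in electronic energy above the separated molecules at B3LYP-D3(BJ)/def2-TZVP//B3LYP-D3(BJ)/def2-SVP in the gas phase that comes to 6.1 kcal/mol. Against that figure, the blind forecast of 14.0 kcal/mol for the barrier in electronic energy above the separated molecules at B3LYP-D3(BJ)/def2-TZVP//B3LYP-D3(BJ)/def2-SVP in the gas phase lies 7.9 kcal/mol over the calculated value. With the geometries unchanged, a better level, ωB97M-V/def2-TZVP, gives this step a barrier of 6.7 kcal/mol and a reaction energy of -38.8 kcal/mol.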